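`FC/[C:8](=[O+:7]/[O-:4])[CH2:1]F`

Two fluoromethyl groups sit on C8 of the carbonyl oxide: `FC/[C:8](=[O+:7]/[O-:4])[CH2:1]F>>FC/[C:8]([O:7][OH:4])=[CH:1]\F`. The step drawn here, read from left to right, is a 1,4-shift of a hydrogen from the syn alkyl group of a carbonyl oxide to its end oxygen. In the reactant, C8 is double-bonded to O7, O7 carries the formal positive charge, and O7 is bonded to O4, the end oxygen, which carries the formal negative charge. C1 belongs to one of the two fluoromethyl groups and holds a fluorine and two hydrogens, one of them H1. H1 passes from C1 to O4: the H1-O4 bond forms and the H1-C1 bond breaks. C1-C8 rises to a double bond and C8-O7 drops to a single bond. The product is a neutral alkenyl hydroperoxide: C8 carries O7, O7 carries O4, O4 ends in H1, and C1 now holds a fluorine and one hydrogen. The geometries are those optimised in the gas phase, and a solvent model enters by single-point energies on them; barriers are heights above the reactant at its lowest located minimum; one level serves throughout, B3LYP-D3(BJ)/def2-SVP, and the energies are electronic. For this step the calculation gives a barrier of 16.7 kcal/mol in the gas phase and of 17.6 kcal/mol in a conductor-like polarizable continuum model of toluene; the shift with the change of medium is +0.9 kcal/mol. Taking the 62 counted steps of the class together, this change of medium moves the barrier by +1.0 kcal/mol in the median; +0.5 kcal/mol to +1.6 kcal/mol covers eight of ten steps; this step is one of the counted; it lies within that span. Where a further step of this class comes in, add 1.0 kcal/mol to its barrier in the gas phase to estimate the one in the conductor-like model of toluene; the margin on that is 0.6 kcal/mol, the span's greatest distance from the median; such a margin leaves the continuum model's own error aside; more than half of the median shift is margin here (0.6 kcal/mol of 1.0 kcal/mol): the direction carries to a further step, the size much less so. Worked through for this step, 16.7 kcal/mol plus 1.0 kcal/mol equals 17.7 kcal/mol; the barrier computed in the conductor-like model of toluene is 17.6 kcal/mol, and that leaves 0.1 kcal/mol, inside the margin; with nothing added the gap would be 0.9 kcal/mol.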